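`O=[S:5]1(=O)[CH2:2][CH:1]=[C:3](C(F)(F)F)[C@H:7]1c1ccccc1`

S5 carries two oxygens and sits between C2, a bare methylene, and C7, which bears a phenyl group. Next to C7 stands C3 with the trifluoromethyl group, and C3 is joined to C1 by the ring double bond. The ring as drawn has five members. The reaction as drawn is `O=[S:5]1(=O)[CH2:2][CH:1]=[C:3](C(F)(F)F)[C@H:7]1c1ccccc1>>O=[S:5]=O.FC(F)(F)/[C:3]([CH:1]=[CH2:2])=[CH:7]\c1ccccc1`. As drawn, from left to right, this step is a cheletropic loss of sulfur dioxide from a 3-sulfolene to a diene. C2-S5 and C7-S5 both break, and S5 leaves with its two oxygens. In the drawn diene, C2-C1 rises to a double bond, C3-C7 rises to a double bond, and C1-C3 drops to a single bond.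

One would expect C7-S5 to stretch and give way before C2-S5, because the phenyl group on C7 should spread developing electron density into its ring. The forecaster reasoned that the trifluoromethyl group on C3 should add to that help, and that C2 would have none. The forecaster pictured a single transition state with the path running in two stages through it. That transition state should be central, midway along the change of the bonds. The forecaster reasoned that the phenyl and trifluoromethyl groups should trim the barrier below that of an unsubstituted ring.

What the calculation shows can now be followed along the path. The level is B3LYP-D3(BJ)/def2-SVP in the gas phase and the energies are given in electronic energy, unless something else is named; a barrier is counted from the minimum at the reactant end of the path. Bond orders are Wiberg bond orders in the IAO basis and charges are IAO charges. Look at S5 and its two carbons: at 2% of the stretch of the path in which the bonds change the electronic energy at B3LYP-D3(BJ)/def2-SVP in the gas phase is 6.2 kcal/mol above the minimum at the reactant end of the path, with C2-S5 at 1.87 Å (bond order 0.71), C7-S5 at 1.93 Å (0.64).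

Where does the transition state lie? The transition state comes at 47% of the stretch of the path in which the bonds change. How long are C2-S5 and C7-S5 there? At 47% of the stretch of the path in which the bonds change the electronic energy at B3LYP-D3(BJ)/def2-SVP in the gas phase is 18.1 kcal/mol above the minimum at the reactant end of the path, with C2-S5 at 2.27 Å (bond order 0.36), C7-S5 at 2.40 Å (0.29). The blind forecast that the transition state would be central holds: judged by how far the bond changes have come, the transition state is central. The climb to that saddle comes out as a barrier in electronic energy above the minimum at the reactant end of the path at B3LYP-D3(BJ)/def2-SVP in the gas phase that comes to 18.1 kcal/mol. Beside it stands a barrier in electronic energy above the minimum at the reactant end of the path at ωB97M-V/def2-TZVP//B3LYP-D3(BJ)/def2-SVP in the gas phase that comes to 31.8 kcal/mol. For the height of the saddle, the blind forecast of 28.0 kcal/mol for the barrier in electronic energy above the minimum at the reactant end of the path at B3LYP-D3(BJ)/def2-SVP in the gas phase was 9.9 kcal/mol too high.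

Do C7-S5 and C2-S5 change together or one after the other? C7-S5 reaches half of its change at 41% of the stretch of the path in which the bonds change, and C2-S5 reaches half of its change at 46% of that stretch. The blind forecast that C7-S5 would change before C2-S5 along the path stays open: the calculation does not settle it. As for the shape of the path, the forecast that the path would run in two stages does not hold: the path runs in one stage.

Beyond the saddle, the atoms to read are again S5, C2 and C7: at 99% of the stretch of the path in which the bonds change the electronic energy at B3LYP-D3(BJ)/def2-SVP in the gas phase is 7.7 kcal/mol above the minimum at the reactant end of the path, with C2-S5 at 2.97 Å (bond order 0.04), C7-S5 at 2.85 Å (0.05). The point at 99% of that stretch is not the path's end: its energy stands 6.8 kcal/mol above the minimum at the product end of the path. The step as a whole comes with a reaction energy in electronic energy between the minima at the two ends of the path at B3LYP-D3(BJ)/def2-SVP in the gas phase that comes to 0.9 kcal/mol. On the same geometries the more reliable ωB97M-V/def2-TZVP gives this step a reaction energy of +13.5 kcal/mol.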